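`[CH2:2]=[CH:4][CH:5]=[CH2:9].C[N:1]=[O:8]>>C[N:1]1[CH2:2][CH:4]=[CH:5][CH2:9][O:8]1`

`c1csc(/[CH:2]=[CH:4]/[CH:5]=[CH2:9])c1.C[N:1]=[O:8]>>C[N:1]1[C@@H:2](c2cccs2)[CH:4]=[CH:5][CH2:9][O:8]1`

The two reactions shown share their class: either one, taken from left to right as drawn, is a hetero-Diels-Alder reaction of a diene with a heterodienophile.

Single change between the two drawings: C2 carries a hydrogen in the hydrogen member and a 2-thienyl group in the 2-thienyl member. Left-hand side of the hydrogen member: two molecules, butadiene with its carbons in the chain C2, C4, C5, C9, and nitrosomethane, with a methyl group on N1 and a double bond from N1 to O8. Left-hand side of the 2-thienyl member: nitrosomethane again, and the diene with the thienyl group on its end carbon C2, while C9 is a plain methylene end. Right-hand side, each member: one molecule, a six-membered ring running N1, C2, C4, C5, C9, O8 and closing through the N1-O8 bond. New on the right: C2-N1 forms and C9-O8 forms. C2-C4 drops to a single bond, C5-C9 drops to a single bond, N1-O8 drops to a single bond, and C4-C5 rises to a double bond. No bond between two labelled atoms is gone entirely. Where the group sits: directly on C2, an atom whose bonds change, on the left as a diene end, on the right as the ring carbon bonded to N1.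

Either member's reaction energy is a difference between the separate, relaxed molecules of the two sides: right-hand side less left-hand side; lower means further towards the negative; at 1.0 kcal/mol or less apart, two reaction energies are too close to call; what is compared throughout is the reaction energy at B3LYP-D3(BJ)/def2-SVP in the gas phase; the four numbers rest on the structures optimised at B3LYP-D3(BJ)/def2-SVP, on which the harmonic frequencies are computed at the same level; in the free energies the temperature is 298.15 K and each molecule is an ideal gas at 1 atm; both reactions join two molecules into one; the entropy lost with the free motion of two molecules enters only the free energy, with a plus sign. In electronic energy the hydrogen member shows a reaction energy of -36.1 kcal/mol, the 2-thienyl member one of -30.3 kcal/mol: a difference of 5.8 kcal/mol, and the hydrogen member lies lower. The reaction energies in free energy are -17.4 kcal/mol (the hydrogen member) and -11.4 kcal/mol (the 2-thienyl member); the hydrogen member's reaction energy is the lower of the two, by 6.0 kcal/mol. On paper, the 2-thienyl member's reaction forwards and the hydrogen member's backwards add up to an exchange, whose energy is the 2-thienyl member's reaction energy less the hydrogen member's. As the kind of energy changes, the hydrogen member's reaction energy shifts by +18.7 kcal/mol, the 2-thienyl member's by +18.9 kcal/mol; the difference was +5.8 kcal/mol and becomes +6.0 kcal/mol: a change of 0.2 kcal/mol. Within the class (479 counted pairs from 470 reactions), signs aside, the median is 18.9 kcal/mol for a reaction energy's shift and 0.3 kcal/mol for a difference's change, and 0.7 kcal/mol bounds the change in eight pairs out of ten; a lower member is named in electronic energy in 337 pairs; in free energy that member stays lower in 317, gives way in none, and the call is too close in 20; this pair was itself counted. For a pair of the class that was not counted, the difference in electronic energy is kept as the estimate in free energy, with 0.7 kcal/mol either way covering eight cases out of ten; the ranking is kept in 317 of 337 ranked pairs; one reaction energy alone shifts by 18.9 kcal/mol in the median, at least double the 0.3 kcal/mol of a difference; what is measured is the change of the kind of energy, not the error of the harmonic treatment. This pair: a change of 0.2 kcal/mol in the difference, within the 0.7 kcal/mol that covers eight pairs in ten; the hydrogen member stays the lower member, in electronic energy and in free energy.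

How often such an estimate holds was counted on some computed cases of the class; for further cases it may hold less often.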